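`C[C:6]1=[C:2](Br)[CH2:8][C:9](=[O:3])[CH2:4]1`

Every member carries a methyl group on C6 and a varying group on C2, and these two ring carbons share the double bond of a five-membered ring. Next to them stand two methylene carbons: C8 is bonded to C2, and C4 is bonded to C6. Between C8 and C4 sits the carbonyl carbon C9, with O3 as its oxygen.

What does this ring do? The bromo member shows it: `C[C:6]1=[C:2](Br)[CH2:8][C:9](=[O:3])[CH2:4]1>>C[C:6]([C:2](Br)=[CH2:8])=[CH2:4].[C-:9]#[O+:3]`. Two bonds break, C8-C9 and C4-C9, and C9 leaves with O3 as carbon monoxide, `[C-]#[O+]`. C8-C2 and C6-C4 each rise to a double bond, C9-O3 rises to a triple bond, and C2-C6 drops to a single bond. The ring is gone and a butadiene remains, here `C=C(C)C(=C)Br`.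

What differs from member to member? Only the group on C2, the ring carbon bonded to C8. The series holds the bromo member, `C[C:6]1=[C:2](Br)[CH2:8][C:9](=[O:3])[CH2:4]1`, the trifluoromethyl member, `C[C:6]1=[C:2](C(F)(F)F)[CH2:8][C:9](=[O:3])[CH2:4]1`, the fluoro member, `C[C:6]1=[C:2](F)[CH2:8][C:9](=[O:3])[CH2:4]1`, the methyl member, `C[C:6]1=[C:2](C)[CH2:8][C:9](=[O:3])[CH2:4]1`, and the chloro member, `C[C:6]1=[C:2](Cl)[CH2:8][C:9](=[O:3])[CH2:4]1`. In the bromo, fluoro and chloro members a halogen atom is bonded directly to C2; in the trifluoromethyl and methyl members a carbon atom is. The methyl member bears the same group on C2 and on C6.

What might the structures lead one to expect? The forecaster reasoned that a group on C2 giving electron density would ease the shift of the double bond and lower the barrier. It reasoned that a group pulling density away would raise it. The forecaster judged that the methyl group would be a clean donor and would give the lowest barrier. It reasoned that the bromo and chloro groups would give some density and withdraw moderately, and that the bromo member would lie slightly below the chloro member. The forecaster argued that the fluoro group would withdraw strongly and would stand above both. It expected that the trifluoromethyl group would only withdraw density and would give the highest barrier.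

How high are the barriers? For the energies from here on, unless something else is named, an energy here is an electronic energy at ωB97M-V/def2-TZVP on geometries from B3LYP-D3(BJ)/def2-SVP in the gas phase, and a barrier is counted from the reactant at its lowest located minimum. On the order of the five members, the blind forecast that the barriers would rise in the order the methyl member, the bromo member, the chloro member, the fluoro member and the trifluoromethyl member does not hold: in rising order of the barrier in electronic energy above the reactant at its lowest located minimum at ωB97M-V/def2-TZVP//B3LYP-D3(BJ)/def2-SVP in the gas phase: the fluoro member, 56.9 kcal/mol, and the trifluoromethyl member, 56.9 kcal/mol, about the same; the bromo member, 58.1 kcal/mol, and the chloro member, 58.1 kcal/mol, and the methyl member, 58.5 kcal/mol, about the same. The calculation gives a range of 1.6 kcal/mol between the lowest and the highest value of the barrier in electronic energy above the reactant at its lowest located minimum at ωB97M-V/def2-TZVP//B3LYP-D3(BJ)/def2-SVP in the gas phase in the series.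

Now the cost of the whole reaction. In the calculation, in rising order of the reaction energy in electronic energy between the separate, relaxed molecules of the two sides at ωB97M-V/def2-TZVP//B3LYP-D3(BJ)/def2-SVP in the gas phase: the fluoro member, 23.1 kcal/mol; the methyl member, 26.0 kcal/mol, and the trifluoromethyl member, 26.4 kcal/mol, and the chloro member, 26.5 kcal/mol, about the same; the bromo member, 28.0 kcal/mol. Does the reaction energy go along with the barrier here?

Among the five members, in every pair that differs in both, the lower barrier in electronic energy above the reactant at its lowest located minimum at ωB97M-V/def2-TZVP//B3LYP-D3(BJ)/def2-SVP in the gas phase goes with the lower reaction energy between the separate, relaxed molecules of the two sides; in two further pairs the barrier differs though the reaction energy does not.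

Next comes the transition state itself. By bond order is meant the Wiberg bond order in the IAO basis, by charge the IAO charge, at B3LYP-D3(BJ)/def2-SVP. The transition state is central in all five members.

The two breaking bonds can be compared within each member. C8-C9 at the transition state of the bromo member, 2.12 Å, and C4-C9, 2.13 Å, are about the same, and C8-C9 at the transition state of the trifluoromethyl member, 2.08 Å, is shorter than C4-C9, 2.16 Å. C8-C9 at the transition state of the fluoro member, 2.14 Å, is longer than C4-C9, 2.07 Å, and C8-C9 at the transition state of the methyl member, 2.10 Å, and C4-C9, 2.10 Å, are about the same. C8-C9 at the transition state of the chloro member, 2.12 Å, and C4-C9, 2.11 Å, are about the same. How far have the two bonds come where their lengths stand apart? C8-C9 and C4-C9 are about equally far along at the transition state of the fluoro member, and C4-C9 and C8-C9 are about equally far along at the transition state of the trifluoromethyl member. Does the C4-C9 distance go along with the barrier here?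

Among the five members, in two of the four pairs that differ in both, the lower barrier in electronic energy above the reactant at its lowest located minimum at ωB97M-V/def2-TZVP//B3LYP-D3(BJ)/def2-SVP in the gas phase goes with the shorter C4-C9 distance at the transition state, in the other two with the longer: the two do not go one way together; in two further pairs the barrier differs though that distance does not.

C8 stands beside C2, the carbon that bears the varied group. In rising order of the charge on C8 at the transition state: the fluoro member, -0.32 e; the bromo member, -0.28 e, and the chloro member, -0.28 e, and the methyl member, -0.28 e, about the same; the trifluoromethyl member, -0.25 e. Does the charge on C8 go along with the barrier here?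

Among the five members, in three of the six pairs that differ in both, the lower barrier in electronic energy above the reactant at its lowest located minimum at ωB97M-V/def2-TZVP//B3LYP-D3(BJ)/def2-SVP in the gas phase goes with the more negative charge on C8 at the transition state, in the other three with the less negative: the two do not go one way together.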